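`C[C:2]#[N+:3][C-:8](c1cccnc1)[CH:10]=[C:4](C)[CH3:7]`

A methyl group sits on C2, a pyridine ring on C8, and two methyl groups on C4, one of them C7, in the step `C[C:2]#[N+:3][C-:8](c1cccnc1)[CH:10]=[C:4](C)[CH3:7]>>C/[CH:2]=[N:3]/[C:8](c1cccnc1)=[CH:10]\[C:4](C)=[CH2:7]`. As drawn, from left to right, this step is a [1,6] shift of hydrogen from a methyl group, cis to the dipole on the far carbon of the vinyl group, to the nitrile carbon of a C-vinyl nitrile ylide, giving a 2-azatriene. In the reactant, C2 is triple-bonded to the positively charged N3, and N3 is singly bonded to the negatively charged C8. C8 carries the pyridine ring, joined through the carbon next but one to the ring nitrogen, and the vinyl carbon C10, which bears one hydrogen and is double-bonded to C4. The migrating atom is H7, one of the three hydrogens on C7. The H7-C7 bond breaks and the H7-C2 bond forms. C7-C4 rises to a double bond, C4-C10 drops to a single bond, and C10-C8 rises to a double bond. The product carries no formal charges: C2 now bears the former H7 and its methyl group and is double-bonded to N3, C7 is a methylene end, and C8 bears the pyridine ring beside its new double bond to C10. Geometries from B3LYP-D3(BJ)/def2-SVP; on them electronic energies in the gas phase, barriers from the reactant at its lowest located minimum. This step's barrier is 11.0 kcal/mol at B3LYP-D3(BJ)/def2-SVP and 14.2 kcal/mol at ωB97M-V/def2-TZVP: it moves by +3.2 kcal/mol. Eight of ten of the 166 steps of its class computed alike show a move between +2.0 kcal/mol and +3.6 kcal/mol, with a median of +2.8 kcal/mol: this step lies inside that span. For a next step of this class computed alike, add the class's median to its barrier at B3LYP-D3(BJ)/def2-SVP and allow 0.8 kcal/mol either way for the barrier at ωB97M-V/def2-TZVP: for eight of ten or more of the counted steps the allowance was enough. With nothing added this step's barriers at B3LYP-D3(BJ)/def2-SVP and at ωB97M-V/def2-TZVP lie 3.2 kcal/mol apart; the median puts the sum at 13.8 kcal/mol, a distance of 0.4 kcal/mol: within the allowance. This step belongs to the 166 steps counted.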